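The bonds to be made and broken can be read from `COC(=O)C[C:4]#[N+:3][CH-:7][C:2](OC)=[O:6]>>COC(=O)C[c:4]1[o:6][c:2](OC)[cH:7][n:3]1`: C4-O6 is the one new bond, and no pair of bonded atoms comes apart. As drawn, from left to right, this step is a ring closure of a C-acyl nitrile ylide to an oxazole. The reactant is an open chain with two methyl ester groups and two formal charges, plus on N3 and minus on C7. C4 is the carbon of the triple bond to N3, and a methylene group links it to one ester group. C7 bears the other ester group directly, through its carbonyl carbon C2, and O6 is the carbonyl oxygen of that group. The new bond joins this carbonyl oxygen to the triple-bonded carbon, which closes a ring. The product is a neutral oxazole, a five-membered ring with a methoxy substituent and a side chain ending in an ester group. C2-O6 drops to a single bond, and C7-C2 rises to a double bond. C4-N3, a triple bond on the reactant side, is drawn as a double bond on the product side. The formal charges on N3 and C7 have no counterpart in the product. C2, the carbonyl carbon of an ester on the reactant side, is a ring carbon on the product side, and its methoxy group stands on the ring. Of the two ester groups of the reactant, the product has one. In this class one molecule becomes another; a single level serves throughout, B3LYP-D3(BJ)/def2-SVP in the gas phase, for geometries and harmonic frequencies too; both reaction energies are differences between the reactant and the product, each at its lowest located minimum, product side less reactant side; for the free energies every species is an ideal gas at 1 atm and 298.15 K; the entropy term is minus the temperature times the change of entropy, product side less reactant side, a plus sign for entropy lost. A correction of +2.8 kcal/mol leads from this step's reaction energy of -22.6 kcal/mol in electronic energy to -19.8 kcal/mol in free energy. By itself the entropy term is +1.7 kcal/mol: no molecule is gained or lost, so almost none of the free motion becomes vibration, or vibration free motion; the rest of the correction, +1.1 kcal/mol, is zero-point energy and thermal enthalpy. Whatever the class, over 17,607 computed steps in which one molecule becomes another, the largest with 26 non-hydrogen atoms, the correction has a median of +0.1 kcal/mol, and four in five lie between -1.6 kcal/mol and +3.1 kcal/mol; where no class is known, the rule by the count of molecules adds nothing to the electronic reaction energy; keep a margin of 3.0 kcal/mol. For the 54 steps counted in this class alone the correction has a median of +4.0 kcal/mol and spans +2.9 kcal/mol to +4.7 kcal/mol in four cases of five; this step's own correction lies under that range. The reaction energy in free energy of a further step of this class is estimated as its electronic reaction energy plus 4.0 kcal/mol, the margin being 1.1 kcal/mol, and at least four in five of the counted corrections lie that near the median; it is the correction's spread that the margin measures: how accurate the reaction energy is at this level is another matter. Worked on this step, the rule by the count of molecules keeps -22.6 kcal/mol; the calculation has -19.8 kcal/mol; the two lie 2.8 kcal/mol apart, inside the count's margin of 3.0 kcal/mol. The class's rule on this step: -22.6 kcal/mol plus 4.0 kcal/mol gives -18.6 kcal/mol, which lies 1.2 kcal/mol from the computed -19.8 kcal/mol, outside the class's margin of 1.1 kcal/mol; on this step the class's rule is the closer of the two. For steps of this kind the more reliable ωB97M-V/def2-TZVP puts the electronic reaction energy about 8 kcal/mol lower than B3LYP-D3(BJ)/def2-SVP does, which would make it about -31 kcal/mol for this step.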